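Look first at what sits on the reacting atoms in this drawing: `C(C[CH:8]=[CH2:3])C/[CH:1]=[CH:9]/[CH:7]=[CH:6]/C1CC1>>C1C[C@@H:8]2[CH2:3][C@H:6](C3CC3)[CH:7]=[CH:9][C@@H:1]2C1`. What do you find at the ends of the chain C1, C9, C7, C6? C6 carries a cyclopropyl group, and C1 carries a chain of three methylene groups. That chain runs on to C8, and C8 is double-bonded to C3, a bare methylene end. Which bonds must change? C1-C8 and C6-C3 are the two new bonds. C8-C3, C1-C9 and C7-C6 each drop to a single bond, and C9-C7 rises to a double bond. The product has a five-membered ring fused to a six-membered ring.

The step drawn here, read from left to right, is an intramolecular Diels-Alder reaction.

What would you expect from the structures alone? The forecaster reasoned that the barrier would come mostly from getting the diene into its reactive shape while the tether brought the alkene into position. It expected the three-carbon tether to close its ring without severe distortion. It expected weak help from the groups on C1 and C6, and it reasoned that the alkene had no activating group to add. The forecaster thought that replacing two pi bonds with two sigma bonds should make the step strongly exothermic. It expected the new fused rings to cost little, and it assumed that the cyclopropyl group would stay intact.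

The transition state here is cis. Before any energy, you need the convention. Unless something else is named, barriers are counted from the reactant at its lowest located minimum and given in electronic energy, in the gas phase, at ωB97M-V/def2-TZVP//B3LYP-D3(BJ)/def2-SVP.

So how high is the climb? The bare electronic energy gives a barrier of 27.8 kcal/mol above the reactant at its lowest located minimum, in electronic energy at ωB97M-V/def2-TZVP//B3LYP-D3(BJ)/def2-SVP in the gas phase. The blind forecast of 25.0 kcal/mol for the barrier in electronic energy above the reactant at its lowest located minimum at ωB97M-V/def2-TZVP//B3LYP-D3(BJ)/def2-SVP in the gas phase came out 2.8 kcal/mol too low.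

Now walk through the kinds of energy. Take zero-point energy into account and you reach a barrier of 28.7 kcal/mol above the reactant at its lowest located minimum, in electronic energy with zero-point energy at ωB97M-V/def2-TZVP//B3LYP-D3(BJ)/def2-SVP in the gas phase.

The enthalpy of activation is the enthalpy of the transition state minus the enthalpy of the reactant.

For this step the calculation has a barrier of 27.2 kcal/mol above the reactant at its lowest located minimum, in enthalpy at ωB97M-V/def2-TZVP//B3LYP-D3(BJ)/def2-SVP in the gas phase. Free energy comes next, and there you find a barrier of 32.2 kcal/mol above the reactant at its lowest located minimum, in free energy (harmonic, 1 atm) at ωB97M-V/def2-TZVP//B3LYP-D3(BJ)/def2-SVP in the gas phase. What about the low modes? Their treatment after Grimme brings you to a barrier of 31.0 kcal/mol above the reactant at its lowest located minimum, in free energy (low modes after Grimme, 1 atm) at ωB97M-V/def2-TZVP//B3LYP-D3(BJ)/def2-SVP in the gas phase. And the standard state? Change it and you read a barrier of 31.0 kcal/mol above the reactant at its lowest located minimum, in free energy (low modes after Grimme, 1 M) at ωB97M-V/def2-TZVP//B3LYP-D3(BJ)/def2-SVP in the gas phase.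

From where are you counting? So far every barrier has started at the reactant at its lowest located minimum. The minimum at the reactant end of the path is a starting point of its own, and from there the step shows a barrier of 24.3 kcal/mol above the minimum at the reactant end of the path, in electronic energy at ωB97M-V/def2-TZVP//B3LYP-D3(BJ)/def2-SVP in the gas phase.

Where does the step lead?

The step has a -35.8 kcal/mol reaction energy between the reactant and the product, each at its lowest located minimum, in electronic energy at ωB97M-V/def2-TZVP//B3LYP-D3(BJ)/def2-SVP in the gas phase. The blind forecast of -40.0 kcal/mol for the reaction energy in electronic energy between the reactant and the product, each at its lowest located minimum at ωB97M-V/def2-TZVP//B3LYP-D3(BJ)/def2-SVP in the gas phase came out 4.2 kcal/mol too low. The path has a -39.3 kcal/mol reaction energy between the minima at the two ends of the path, in electronic energy at ωB97M-V/def2-TZVP//B3LYP-D3(BJ)/def2-SVP in the gas phase. You also find a -34.8 kcal/mol reaction energy between the minima at the two ends of the path, in electronic energy at B3LYP-D3(BJ)/def2-SVP in the gas phase.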